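Look at what sits on the reacting atoms of the ylide `C/[N+:2]([CH2-:9])=[CH:4]/C#N`: N2 carries a methyl group and the formal positive charge, C9 is a methylene end with the formal negative charge, and C4 holds one hydrogen and a cyano group. Its partner, the alkyne `C[C:7]#[C:3]CO`, has a methyl group on C7 and a hydroxymethyl group on C3. The product drawn is `C[N:2]1[CH2:9][C:7](C)=[C:3](CO)[C@@H:4]1C#N`. The step drawn here, read from left to right, is a 1,3-dipolar cycloaddition of an azomethine ylide to an alkyne.

Two bonds form, C4-C3 and C9-C7, and each joins an end of the ylide to an end of the alkyne. C3-C7, a triple bond in the alkyne, drops to a double bond in the product. The nitrogen-carbon double bond of the ylide, the one to the carbon with the cyano group, is a single bond in the product. No atom leaves, and no bond between two atoms is lost altogether. The product is a neutral molecule with a five-membered ring made of one nitrogen and four carbons. C7 and C3 are the two ends of the ring double bond, and neither carries a hydrogen. C4 is a stereocentre in the product, drawn with one configuration, and C9 is a ring methylene.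

The two levels differ in how the energy is computed, not in the structures: the geometries are those of B3LYP-D3(BJ)/def2-SVP; each reaction energy is taken between the separate, relaxed molecules of the two sides; all energies are electronic energies in the gas phase. This step's reaction energy reads -71.5 kcal/mol at M06-2X/def2-TZVP and -77.1 kcal/mol at ωB97M-V/def2-TZVP: a shift of -5.6 kcal/mol. Over 482 counted steps of this class, the same change of level shifts the reaction energy by -5.5 kcal/mol in the median, by -6.7 kcal/mol to -4.3 kcal/mol in eight of ten; this step, one of those counted, lies inside that span. Given a further step of the class, the class's rule gives that step's reaction energy at ωB97M-V/def2-TZVP as the one at M06-2X/def2-TZVP less 5.5 kcal/mol, give or take 1.2 kcal/mol, as far as that span reaches from the median; the margin tells how well the one level can stand in for the other in this class, not how accurate either is. On this step: -71.5 kcal/mol less 5.5 kcal/mol gives -77.0 kcal/mol; the value computed at ωB97M-V/def2-TZVP is -77.1 kcal/mol, 0.1 kcal/mol away, inside the margin.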